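Five atoms make up the ring in which the bonds change at the saddle point of `[CH2:8]=[N+:5]=[N-:3].FC(F)(F)c1ccc(C[C:9]#[CH:4])cc1>>FC(F)(F)c1ccc(C[C:9]2=[CH:4][N:3]=[N:5][CH2:8]2)cc1`: C8, N5, N3, C4 and C9.

As drawn, from left to right, this step is a 1,3-dipolar cycloaddition of a diazo compound to an alkyne.

What has to happen among these atoms? The diazo compound is a chain of three atoms, C8, N5 and N3, with a formal plus charge on N5 and a formal minus charge on N3. The other partner has a triple bond between C9 and C4. C4 is the terminal carbon and keeps its hydrogen, while C9 carries a methylene group that links it to a benzene ring with a trifluoromethyl group in the para position. Two bonds form: C8-C9 and N3-C4. C8-N5 drops to a single bond. C9-C4 is a double bond in the product as drawn. The drawn product holds a five-membered ring, with a double bond between the two nitrogens.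

Where do the structures behind the energies come from? The saddle point and the minima on both sides were optimised at B3LYP-D3(BJ)/def2-SVP, the geometry's own level. The other two levels, M06-2X/6-311+G(d,p) and ωB97M-V/def2-TZVP, are single points on those geometries.

What does each of these two levels do to the barrier? Before any energy comes a convention: unless something else is named, an energy here is an electronic energy at B3LYP-D3(BJ)/def2-SVP in the gas phase and a barrier is counted from the complex of the two partners. Set against B3LYP-D3(BJ)/def2-SVP, M06-2X/6-311+G(d,p)//B3LYP-D3(BJ)/def2-SVP raises the barrier, counted from the complex of the two partners, by 2.3 kcal/mol; both barriers are in electronic energy in the gas phase. For the remaining level the calculation has a shift of its own: set against B3LYP-D3(BJ)/def2-SVP, ωB97M-V/def2-TZVP//B3LYP-D3(BJ)/def2-SVP raises the barrier, counted from the complex of the two partners, by 1.7 kcal/mol; both barriers are in electronic energy in the gas phase.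

How high is the barrier itself at each level? With the saddle point and the minima on both sides kept as optimised at B3LYP-D3(BJ)/def2-SVP, the barrier in electronic energy above the complex of the two partners in the gas phase comes to 19.2 kcal/mol at B3LYP-D3(BJ)/def2-SVP, 21.5 kcal/mol at M06-2X/6-311+G(d,p) and 20.9 kcal/mol at ωB97M-V/def2-TZVP.

What energy separates the two ends of the path? For the step as drawn, the calculation arrives at a -48.7 kcal/mol reaction energy in electronic energy between the minima at the two ends of the path at B3LYP-D3(BJ)/def2-SVP in the gas phase. Beside it stands a -48.9 kcal/mol reaction energy in electronic energy between the minima at the two ends of the path at M06-2X/6-311+G(d,p)//B3LYP-D3(BJ)/def2-SVP in the gas phase. The third figure is a -52.3 kcal/mol reaction energy in electronic energy between the minima at the two ends of the path at ωB97M-V/def2-TZVP//B3LYP-D3(BJ)/def2-SVP in the gas phase.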